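`CO/[CH:8]=[CH:5]/[CH:1]=[CH2:4].C=C[CH:7]=[O:3]`

Two bonds have to be made and none broken outright: C8-C7 forms between the methoxy-bearing end of the diene and the carbonyl carbon of the aldehyde, and C4-O3 forms between the methylene end of the diene and the carbonyl oxygen. In the same step, C8-C5 drops to a single bond, C1-C4 drops to a single bond, C7-O3 drops to a single bond, and C5-C1 rises to a double bond. The diene is `[CH2:4]=[CH:1]/[CH:5]=[CH:8]/OC`, a butadiene whose chain of four carbons runs C8, C5, C1, C4. C8 carries a methoxy group, attached through its oxygen, and one hydrogen. C5 and C1 each carry one hydrogen, and C4 is an unsubstituted methylene end. The methoxy group and C1 stand trans across the double bond at C8. The aldehyde is `C=C[CH:7]=[O:3]`, propenal. Its carbonyl carbon C7 bears one hydrogen and a vinyl group, and its carbonyl oxygen O3 bears no substituent. The carbon-carbon double bond of the vinyl group takes no part in the change as drawn and reappears intact in the product. The two reacting atoms that carry substituents, C8 and C7, are thus the two that become bonded to each other. At the transition state the reacting atoms form a ring of six atoms, and the approach is exo. The product is `C=C[C@@H:7]1[O:3][CH2:4][CH:1]=[CH:5][C@H:8]1OC`, a dihydropyran: a six-membered ring with one oxygen. Going round the ring, the atoms are O3, C4, C1, C5, C8 and C7, and then O3 again. O3 is the ring oxygen, bonded to C4 and C7, and C4 is a ring methylene. The ring's two alkene carbons, C5 and C1, stand next to C8 and C4 respectively. The methoxy group stays on C8 and the vinyl group on C7, so the two groups end up on adjacent ring carbons, and C7 also stands next to the ring oxygen. C7 and C8 are the two stereocentres of the product, each with one hydrogen. This reaction's class has a card, which rests on 36 reactions of our own computing; each is, as drawn, a hetero-Diels-Alder reaction of a diene with a heterodienophile, and has a path that joins its two ends; all of them are computed here along the path that takes the exo approach, and pair butadiene or a 1-substituted open-chain diene with an aliphatic aldehyde. At ωB97M-V/def2-TZVP//B3LYP-D3(BJ)/def2-SVP in the gas phase, all energies are electronic; a barrier counts from the separated molecules. The card's barriers have a median of 27.4 kcal/mol; eight of ten lie between 21.1 kcal/mol and 30.8 kcal/mol. As an estimate for a member left out, the median of the others has a mean absolute error of 2.8 kcal/mol; for 50% of the members it lies within two kcal/mol. For this reaction the estimate, the median of the other members, is 27.4 kcal/mol. The calculation gives a barrier of 32.1 kcal/mol. This barrier lies over the upper end of the span in which eight of ten of the card's barriers lie. The estimate missed by 4.7 kcal/mol, too low; that is larger than the card's mean error of 2.8 kcal/mol. At the saddle point, C8-C7 measures 2.00 Å to 2.19 Å in eight of ten of the card's reactions, 2.08 Å by the card's estimate and 2.20 Å in the calculation; C4-O3 measures 1.87 Å to 2.05 Å in eight of ten of the card's reactions, 1.99 Å by the card's estimate and 1.83 Å in the calculation. The saddle point is central, judged by how far the bond changes have come.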